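The forecaster could see the two drawn structures, the list of bonds that change, and nothing numerical: no geometry of the saddle point and no energy. The reactant is `O[CH2:9][CH2:2][OH:4]` and the product is `O[CH:9]([OH:4])[CH3:2]`. In the reactant each of the two carbons carries one hydroxyl group. In the product C9 carries both hydroxyl groups and C2 is a methyl carbon. Four bonds are involved. C9-H9 breaks and C2-H9 forms. C2-O4 breaks and C9-O4 forms. The reacting atoms C9, H9, C2 and O4 make up a ring of four at the transition state.

The forecaster pictured a swap of a hydrogen and a hydroxyl group between neighbouring carbons. It reasoned that two strong bonds would have to be partly given up with only weak bridging contacts in return, so the barrier should be very costly. The forecaster thought that the two sides would differ little in energy, so nothing should pull the transition state toward either side. The forecaster judged the two carbons to be alike in their bonding, so H9 was expected to sit evenly between C2 and C9, with equal stretched lengths for both of its partial bonds. The forecaster concluded that the transition state would be central.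

The energies at B97-D3/def2-mSVP are electronic energies in the gas phase, each side as the set optimised it: the energies and the saddle point come from the data set of Grambow, Pattanaik and Green, which checked that the motion of the imaginary mode fits the bonds that change and reports no path followed down from the saddle point. Ours, at B3LYP-D3(BJ)/def2-SVP on the set's geometries, are the bond orders (Wiberg, IAO basis), the IAO charges and any energy named at that level.

A bench chemist looks at the geometry of the four-membered ring before anything else. In the reactant the calculation gives C9-H9 at 1.11 Å in the reactant and C2-O4 at 1.42 Å. At the saddle point it gives lengths of 1.52 Å for C2-H9 and 2.22 Å for C9-O4 and 1.71 Å for C9-H9 and 1.95 Å for C2-O4 at the transition state. In the product it gives C2-H9 at 1.10 Å in the product and C9-O4 at 1.42 Å. The vibration that belongs to the saddle point has a single imaginary frequency of 1330i cm-1.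

The bond orders put the same picture in terms of how much bonding is there. For the migrating hydrogen, the calculation gives a C2-H9 bond order of 0.40 at the transition state and a C9-H9 bond order of 0.29. On the hydrogen's two bonds: at the transition state, C2-H9 is less advanced than C9-H9. For the hydroxyl oxygen, the calculation gives a C9-O4 bond order of 0.25 at the transition state and a C2-O4 bond order of 0.37. On the oxygen's two bonds: at the transition state, C9-O4 is less advanced than C2-O4. Over all four bonds, on average the four forming and breaking bonds stand at 50% of their change in bond order at the transition state, and the calculation gives a synchronicity of 0.77 at the transition state.

The charges say what kind of hydrogen and what kind of hydroxyl group sit in the ring. The calculation gives H9 with a charge of 0.11 e in the reactant and O4 with a charge of -0.54 e. At the saddle point it gives H9 with a charge of -0.09 e at the transition state and O4 with a charge of -0.75 e, along with C9 with a charge of 0.22 e.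

Now the energies. The calculation gives a barrier above the reactant that comes to 91.6 kcal/mol. For the balance between the two diols it gives a reaction energy of -11.5 kcal/mol. For the way back it gives a reverse barrier above the product that comes to 103.1 kcal/mol.

What remains is the comparison, item by item. On the barrier: the blind forecast of 88.0 kcal/mol for the barrier was 3.6 kcal/mol too low. On the forming bond to hydrogen: the blind forecast of 1.35 Å for C2-H9 at the transition state was 0.17 Å too short. On the breaking bond to hydrogen: the forecast of 1.35 Å for C9-H9 was 0.36 Å too short. On where the transition state stands between the two sides: the blind forecast that the transition state would be central holds: the transition state is central.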